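`CC(=O)c1ccc(/[N:4]=[C:8](\C)[N-:7][N+:9]#[C:6]C)cc1`

A para-acetylphenyl group sits on N4, one methyl group sits on C8, and a second methyl group sits on C6. The reaction as drawn is `CC(=O)c1ccc(/[N:4]=[C:8](\C)[N-:7][N+:9]#[C:6]C)cc1>>CC(=O)c1ccc(-[n:4]2[c:6](C)[n:9][n:7][c:8]2C)cc1`. As drawn, from left to right, this step is a ring closure of an N-imidoyl nitrile imine to a 4H-1,2,4-triazole. The reactant is an open chain of five atoms, N4, C8, N7, N9 and C6, with N4 and C6 as its two ends. N4 has two neighbours, the aryl ring and C8, and a double bond links it to C8. C8 has three neighbours: N4, its methyl group and N7. N7 carries the formal negative charge and is bonded to C8 and N9. N9 carries the formal positive charge and is bonded to N7 by a single bond and to C6 by a triple bond. C6 has two neighbours, N9 and its methyl group. The acetyl group stands para to N4 on the benzene ring. One new bond is drawn: C6-N4 forms and joins the two ends of the chain, closing a five-membered ring of three nitrogen atoms and two carbon atoms. The bonds within the chain are redrawn in the same step: C6-N9 passes from a triple to a double bond, N7-C8 rises to a double bond, and C8-N4 drops to a single bond. In the product N4 bears three single bonds, to the aryl ring, C8 and C6, and C6 bears N4, N9 and its methyl group. Both formal charges are gone, and N7 and N9 are neutral ring atoms.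

The two barriers are taken from the reactant at its lowest located minimum; one level serves throughout, B3LYP-D3(BJ)/def2-SVP, for geometries and harmonic frequencies too; free energies are for an ideal gas at 1 atm, 298.15 K; in this class one molecule passes through the saddle point. To reach a free energy of activation the electronic barrier is corrected for zero-point energy, for thermal enthalpy and, through minus the temperature times its change, for entropy. In free energy the barrier of this step reads 6.0 kcal/mol, in electronic energy 5.4 kcal/mol: they differ by the correction, +0.6 kcal/mol. +1.7 kcal/mol is the entropy term by itself: translation and nearly all rotation of the single molecule carry through to the saddle point unchanged. Among 33 steps of this class the correction runs from +0.4 kcal/mol to +1.2 kcal/mol in four cases of five, with +0.7 kcal/mol as its median; the step told here lies inside that range. With 0.7 kcal/mol added, the electronic barrier met the barrier in free energy within 0.5 kcal/mol in at least four of five counted steps; the same serves for a further step of the class. This step's own sum, 6.1 kcal/mol, misses the computed 6.0 kcal/mol by 0.1 kcal/mol: inside the margin.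

How often such an estimate holds was counted on some computed cases of the class; for further cases it may hold less often.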